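Student: How far does the barrier of this step shift between two kinds of calculation, and what do I allow for on the next step of its kind?

Tutor: Start with the groups on the reacting atoms, as the reaction draws them: `O=[C:6](O)[O:5][C:9](=O)[O:7]O>>O=[C:9]=[O:5].O=[C:6](O)[O:7]O`. By its class are meant the steps of two public data sets, computed anew, that share its pattern of bonds formed, broken and changed in order between the same elements. The reactant has two carbonyl carbons, C6 and C9, joined through the bridging oxygen O5. Besides O5 and its carbonyl oxygen, C6 carries a hydroxy group. C9 also carries O5 and a carbonyl oxygen, and its third substituent is O7, the inner oxygen of a hydroperoxy group. Each of the two carbons therefore bears three oxygens, and neither bears a hydrogen or another carbon. No atom in the three structures carries a formal charge.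

Now, which bonds have to change to get from the left side to the right? The reacting atoms are C6, O5, C9 and O7. Two bonds break: C6-O5 is lost, and C9-O7 is lost. One bond forms: C6-O7 is the new bond. C9-O5 rises to a double bond. At the saddle point, these reacting atoms form a ring of four atoms. The oxygen-oxygen bond at O7 stays intact, and no hydrogen changes its atom in this step.

What is new on the right is a pair of molecules. C9 now bears only its two oxygens, each by a double bond, in carbon dioxide, `O=C=O`. C6 now bears the hydroperoxy group through O7, in `O=C(O)OO`.

The geometries come from B3LYP-D3(BJ)/def2-SVP; the barriers, electronic energies in the gas phase, count from the minimum at the reactant end of the path. -0.7 kcal/mol: by so much this step's barrier moves from B3LYP/def2-SVP, 40.4 kcal/mol, to B3LYP-D3(BJ)/def2-SVP, 39.7 kcal/mol. Among the 112 steps of its class computed alike the median move is -0.7 kcal/mol; between -1.5 kcal/mol and -0.1 kcal/mol lie eight of ten: this step lies inside that span. What to allow for on a next step of this class computed alike: 0.8 kcal/mol around the barrier at B3LYP/def2-SVP with the class's median added, as in eight of ten or more of these steps. On this step itself 40.4 kcal/mol with the median added gives 39.7 kcal/mol, 0.0 kcal/mol from the 39.7 kcal/mol at B3LYP-D3(BJ)/def2-SVP: within that allowance; taken as it is, the barrier at B3LYP/def2-SVP misses that at B3LYP-D3(BJ)/def2-SVP by 0.7 kcal/mol; this step is itself among the 112 steps counted.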